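`C/[N:8]=[N:6]/[NH:4][CH2:9]C`

How far does the barrier of this step move between two kinds of calculation, and what do I allow for on the next step of its class?

Let us start with the groups at the reacting atoms. The reactant is a chain of three nitrogens: N4 at one end carries an ethyl group and one hydrogen, N8 at the other end carries a methyl group, and N6 in the middle carries no group at all. The step as drawn, with labels on the reacting atoms, is `C/[N:8]=[N:6]/[NH:4][CH2:9]C>>C/[N:8]=[N+:6](/[NH-:4])[CH2:9]C`. Steps of two public data sets, computed anew, with the same pattern of forming, breaking and order-changing bonds between the same elements make up its class.

Now take the reactant slowly. C9 is the methylene carbon of the ethyl group. It is bonded to N4, to two hydrogens and to the methyl carbon of that ethyl group. N4 is joined to N6 by a single bond, and N6 is joined to N8 by a double bond. The reactant carries no formal charge on any atom. N4 and the methyl group on N8 are drawn on opposite sides of that double bond.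

One bond forms and one breaks, and both are at C9. C9-N4 breaks and C9-N6 forms in the same step, so the ethyl group passes from N4 to the neighbouring nitrogen. The two hydrogens on C9 and its methyl carbon stay where they are, and the hydrogen on N4 stays on N4.

What is new in the product is the C9-N6 bond. N6 now bears the ethyl group and a formal positive charge, and N4 bears its one hydrogen and a formal negative charge. N6-N8 is drawn as a double bond on both sides of the arrow.

Geometries from B3LYP-D3(BJ)/def2-SVP; on them electronic energies in the gas phase, barriers from the minimum at the reactant end of the path. The barrier of this step: 77.2 kcal/mol at B3LYP/def2-SVP; 76.5 kcal/mol at B3LYP-D3(BJ)/def2-SVP; the move, -0.7 kcal/mol. The 59 steps of its class computed alike show +0.3 kcal/mol in the median for that change, eight of ten between -0.6 kcal/mol and +0.7 kcal/mol: this step lies under the lower end of that span. Between B3LYP/def2-SVP and B3LYP-D3(BJ)/def2-SVP the class's median move is small, +0.3 kcal/mol: on a next step of this class computed alike it is the allowance that counts: 0.9 kcal/mol around the barrier at B3LYP/def2-SVP with the median added, as in eight of ten or more of these steps. For this step the sum did not come within the allowance: 77.5 kcal/mol, 1.0 kcal/mol from its barrier at B3LYP-D3(BJ)/def2-SVP; with nothing added the two barriers lie 0.7 kcal/mol apart; this step is one of the 59 steps counted.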